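Student: When somebody quotes "the barrier" for this cycloaddition, which number do they mean?

Tutor: Look at the drawn structures before any number. The three-atom partner `[CH:9]#[N+:7][NH-:4]` has a hydrogen on its carbon end C9 and a hydrogen on its nitrogen end N4, with N7 between them. The alkene `CS(=O)(=O)/[CH:2]=[CH:3]/C` bears the methylsulfonyl group on C2 and a methyl group on C3, on opposite sides of the double bond. C9-C2 forms and N4-C3 forms, so a five-membered ring closes, giving `C[C@H]1NN=C[C@@H]1S(C)(=O)=O`.

From the structures alone, the forecaster reasoned that the three-atom partner is a high-energy species that should react over a low barrier. It thought that the sulfonyl group should help the addition, while the methyl group and the internal position of the double bond would take some of that help back. Trading two pi bonds for two sigma bonds was expected to release much energy.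

To put numbers on this we need a convention: unless something else is named, an energy here is an electronic energy at ωB97M-V/def2-TZVP on geometries from B3LYP-D3(BJ)/def2-SVP in the gas phase, and a barrier is counted from the separated molecules. On that footing the saddle point stands for a barrier of 2.1 kcal/mol in electronic energy above the separated molecules at ωB97M-V/def2-TZVP//B3LYP-D3(BJ)/def2-SVP in the gas phase. The blind forecast of 9.5 kcal/mol for the barrier in electronic energy above the separated molecules at ωB97M-V/def2-TZVP//B3LYP-D3(BJ)/def2-SVP in the gas phase came out 7.4 kcal/mol too high. On the other side of the saddle point, the ring closure comes with a reaction energy in electronic energy between the separate, relaxed molecules of the two sides at ωB97M-V/def2-TZVP//B3LYP-D3(BJ)/def2-SVP in the gas phase that comes to -69.9 kcal/mol. Regarding that quantity, the blind forecast of -48.0 kcal/mol for the reaction energy in electronic energy between the separate, relaxed molecules of the two sides at ωB97M-V/def2-TZVP//B3LYP-D3(BJ)/def2-SVP in the gas phase came out 21.9 kcal/mol too high.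

Now change the kind of energy and keep the same saddle point. With vibrations at rest included, the calculation gives a barrier of 3.7 kcal/mol in electronic energy with zero-point energy above the separated molecules at ωB97M-V/def2-TZVP//B3LYP-D3(BJ)/def2-SVP in the gas phase. The thermal step beyond it yields a barrier of 3.0 kcal/mol in enthalpy above the separated molecules at ωB97M-V/def2-TZVP//B3LYP-D3(BJ)/def2-SVP in the gas phase. The free energy is another matter: going from electronic energy to free energy (harmonic, 1 atm) at B3LYP-D3(BJ)/def2-SVP in the gas phase raises the barrier, counted from the separated molecules, by 13.7 kcal/mol. Damping the softest vibrations leads to a barrier of 16.1 kcal/mol in free energy (low modes after Grimme, 1 atm) above the separated molecules at ωB97M-V/def2-TZVP//B3LYP-D3(BJ)/def2-SVP in the gas phase. The standard state of a free energy for dissolved species is a concentration of one mole per litre for every species, in place of a pressure of one atmosphere. Quoted for that state, the same step has a barrier of 13.9 kcal/mol in free energy (harmonic, 1 M) above the separated molecules at ωB97M-V/def2-TZVP//B3LYP-D3(BJ)/def2-SVP in the gas phase.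

Last, the starting point of the count. The two molecules can meet in a complex on the way to the saddle point, and counting from there we find a barrier of 9.7 kcal/mol in electronic energy above the complex of the two partners at ωB97M-V/def2-TZVP//B3LYP-D3(BJ)/def2-SVP in the gas phase. At the level of the geometries, counted from the complex of the two partners the barrier in electronic energy at B3LYP-D3(BJ)/def2-SVP in the gas phase is 12.1 kcal/mol higher than counted from the separated molecules. One caution: in a basis of this size each partner borrows the other's basis functions once the two are close, which lowers the complex and the transition state by a few kcal/mol against the separated molecules (basis-set superposition).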